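I begin with the drawing of the 3-furyl member, `[CH3:1][OH:4].c1cc(C[CH:8]=[O:5])co1>>[CH2:1]=[O:4].c1cc(C[CH2:8][OH:5])co1`. C1 bears H1 and O4 bears H4. C8 bears O5 as an aldehyde carbonyl. Two bonds form, H1-C8 and H4-O5. Two break, H1-C1 and O4-H4. C8-O5 drops to a single bond and C1-O4 rises to a double bond.

Now the other member, with the aldehyde `COC(C[CH:8]=[O:5])OC`. The methanol partner stays the same. The dimethoxymethyl group replaces the 3-furyl group on the methylene bonded to C8. That methylene stands between the group and C8. The changed group sits on no reacting atom and next to none.

What should that change do? The forecaster reasoned that the spacer would let only inductive and through-space effects reach C8. The forecaster judged that the two oxygens of the dimethoxymethyl group would pull density from the chain. It reasoned that this pull would make C8 more electrophilic. The forecaster thought the 3-furyl group would withdraw only weakly. The forecaster expected the dimethoxymethyl member to have the lower barrier. It expected a modest gap because the group stands apart from the reacting carbon.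

Unless the sentence names something else, read every energy as electronic energy at ωB97M-V/def2-TZVP on geometries from B3LYP-D3(BJ)/def2-SVP in the gas phase and every barrier as measured from the separated molecules. On the ordering of the two members, the blind forecast that the dimethoxymethyl member would have the lower barrier holds: the barrier in electronic energy above the separated molecules at ωB97M-V/def2-TZVP//B3LYP-D3(BJ)/def2-SVP in the gas phase for the dimethoxymethyl member, 28.8 kcal/mol, is lower than that for the 3-furyl member, 30.3 kcal/mol. The blind forecast of 1.5 kcal/mol for the gap by which the dimethoxymethyl member would lie below the other, both barriers taken in electronic energy above the separated molecules at ωB97M-V/def2-TZVP//B3LYP-D3(BJ)/def2-SVP in the gas phase, came out exactly right, which counts as a hit. Across the swap of groups, the barrier in electronic energy above the separated molecules at ωB97M-V/def2-TZVP//B3LYP-D3(BJ)/def2-SVP in the gas phase of the dimethoxymethyl member lies 1.5 kcal/mol below that of the 3-furyl member.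

Now I look inside each transition state. The bond orders are of Wiberg's kind, in the IAO basis and the charges are IAO charges, at B3LYP-D3(BJ)/def2-SVP. The methylene joins the group to C8. I ask about H1-C8 and H4-O5 next, then H1-C1 and O4-H4, then the charges on those atoms. The two members are about the same in the H1-C8 distance, the H4-O5 distance, the H1-C1 distance, the O4-H4 distance, the charge on H1, the charge on C1, the charge on O4, the charge on H4, the charge on C8 and the charge on O5, all at the transition state.

How evenly do the four bonds change in each member? H1-C8, H4-O5, H1-C1 and O4-H4 are about equally far along at the transition state of the 3-furyl member. At the transition state of the dimethoxymethyl member, H1-C8, H4-O5, H1-C1 and O4-H4 are about equally far along. As for the place on the path, the transition state is central in both members.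

Where does each step end? I commit to the two end points as they stand: the reaction energy in electronic energy between the separate, relaxed molecules of the two sides at ωB97M-V/def2-TZVP//B3LYP-D3(BJ)/def2-SVP in the gas phase for the 3-furyl member, 3.4 kcal/mol, is lower than that for the dimethoxymethyl member, 4.6 kcal/mol.

One check remains, the same pair of barriers from the calculation that supplied the geometries. The barrier in electronic energy above the separated molecules at B3LYP-D3(BJ)/def2-SVP in the gas phase for the 3-furyl member, 21.3 kcal/mol, is higher than that for the dimethoxymethyl member, 18.5 kcal/mol.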